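Two neutral molecules meet here. One is the imine `[H]/[N:5]=[CH:6]\CO`, whose carbon C6 carries a hydroxymethyl group and whose nitrogen N5 carries one hydrogen. The other is the amino alcohol `N[CH2:1][CH2:4][OH:9]`, in which C1 bears the primary amino group and C4 bears the hydroxyl oxygen O9 with its hydrogen H9.

Which bonds must change? The whole step is `[H]/[N:5]=[CH:6]\CO.N[CH2:1][CH2:4][OH:9]>>[O:9]=[CH2:4].N[CH2:1][CH:6](CO)[NH2:5]`. C1-C6 forms and N5-H9 forms. C1-C4 breaks and O9-H9 breaks. C4-O9 rises to a double bond, and C6-N5 drops to a single bond. The products are `[CH2:4]=[O:9]` and `N[CH2:1][CH:6]([NH2:5])CO`. The reacting atoms O9, H9, N5, C6, C1 and C4 form a ring of six atoms at the transition state.

What would one expect from the structures alone? The forecaster reasoned that nothing in either partner is charged or strongly activated. It reasoned that the imine carbon would be only a weak electrophile and that the carbon-carbon bond to be cut has no special help. The amino group next to it was expected to change this picture only slightly. The forecaster therefore expected a demanding climb, above that of a simple proton transfer.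

On the sequence, the forecaster argued that hydrogen should move more readily than a carbon fragment. It expected the hydroxyl hydrogen to travel toward the nitrogen before the carbon-carbon bond gives way. The forecaster judged the carbon-carbon events to be the hardest part, so the transition state should come late. It also expected the gap between hydrogen motion and carbon-carbon cleavage to divide the path into two stages through a single transition state.

Now the path itself, and two conventions. For the energies, the level is B3LYP-D3(BJ)/def2-SVP in the gas phase and the energies are given in electronic energy, unless something else is named; a barrier is counted from the complex of the two partners. For the bonds, by bond order is meant the Wiberg bond order in the IAO basis, by charge the IAO charge.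

Where does the top of the path lie, and where do the four bonds stand there? The place to look is H9 between O9 and N5, and C1 between C4 and C6: at 39% of the stretch of the path in which the bonds change the electronic energy at B3LYP-D3(BJ)/def2-SVP in the gas phase is 60.7 kcal/mol above the complex of the two partners, with C1-C6 at 2.46 Å (bond order 0.26), N5-H9 at 1.09 Å (0.68), C1-C4 at 2.12 Å (0.48), O9-H9 at 1.49 Å (0.21).

How high is that? The path's own level yields a 60.7 kcal/mol barrier in electronic energy above the complex of the two partners at B3LYP-D3(BJ)/def2-SVP in the gas phase. A single-point energy on the same geometry yields a 70.4 kcal/mol barrier in electronic energy above the complex of the two partners at ωB97M-V/def2-TZVP//B3LYP-D3(BJ)/def2-SVP in the gas phase. As to the height, the blind forecast of 42.0 kcal/mol for the barrier in electronic energy above the complex of the two partners at B3LYP-D3(BJ)/def2-SVP in the gas phase lies 18.7 kcal/mol under the calculated value.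

On the place of the top, the blind forecast that the transition state would be late does not hold: judged by how far the bond changes have come, the transition state is central.

What remains to be done on the product side? The bond to watch next is the new carbon-carbon bond, along with the distance between C1 and the departing formaldehyde carbon: at 76% of the stretch of the path in which the bonds change the electronic energy at B3LYP-D3(BJ)/def2-SVP in the gas phase is 35.6 kcal/mol above the complex of the two partners, with C1-C6 at 2.02 Å (bond order 0.74), N5-H9 at 1.02 Å (0.86), C1-C4 at 2.51 Å (0.06), O9-H9 at 1.83 Å (0.06).

Do the bonds change one after the other? For the hydrogen and the new carbon-carbon bond there is an answer: along the path O9-H9 changes before C1-C6. Likewise, along the path C1-C6 lags behind N5-H9. Concerning the sequence, the blind forecast that O9-H9 would change before C1-C4 along the path has the numbers leaning its way: at the transition state they put O9-H9 ahead, though not by enough on every measure for a firm call.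

The forecast that the path would run in two stages does not hold: the path runs in one stage.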